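`CN(C)C(=O)[CH:4]=[N+:3]=[N-:1].FC(F)(F)[C:7]#[CH:5]>>CN(C)C(=O)[C@@H:4]1[N:3]=[N:1][C:7](C(F)(F)F)=[CH:5]1`

`c1ccc([CH:4]=[N+:3]=[N-:1])cc1.FC(F)(F)[C:7]#[CH:5]>>FC(F)(F)[C:7]1=[CH:5][C@@H:4](c2ccccc2)[N:3]=[N:1]1`

The pair shown is made of two reactions of a single class: each time, from left to right as drawn, a 1,3-dipolar cycloaddition of a diazo compound to an alkyne.

Both reactions start from the same alkyne, which carries a trifluoromethyl group on C7 and a hydrogen on C5, and both have a diazo unit in which C4 is joined to N3 and N3 to the terminal N1. On the left-hand side of each reaction stand two separate molecules: that alkyne and a diazo compound with a formal positive charge on N3 and a formal negative charge on N1. On the right-hand side stands a single neutral molecule, a ring of five atoms, with C4, N3, N1, C7 and C5 running round the ring in that sequence. The right-hand side has two bonds that the left-hand side lacks: C4-C5 and N1-C7, the new bonds that join the two molecules. No bond between the labelled atoms is gone outright. C4-N3 drops to a single bond, and C5-C7, a triple bond on the left-hand side, is a double bond on the right-hand side. The one group that is changed is the substituent on C4: the dimethylcarbamoyl member has a dimethylcarbamoyl group there, attached through its carbonyl carbon, and the phenyl member has a phenyl group, attached through a ring carbon. On both sides of each reaction this group sits directly on C4, an atom whose bonds change: on the left-hand side it is on the carbon of the diazo unit, on the right-hand side on the ring carbon that carries the new bond C4-C5.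

Reactants and products keep their gas-phase structures, and the solvent model is applied to these in a single-point calculation; lower means further towards the negative; at 1.0 kcal/mol or less apart, two reaction energies are too close to call; a reaction energy is, for both members, the difference between the separate, relaxed molecules of the two sides, left-hand side subtracted from right-hand side; the reaction energies compared are electronic ones, from the single level B3LYP-D3(BJ)/def2-SVP. The dimethylcarbamoyl member's reaction energy in the gas phase amounts to -53.4 kcal/mol, the phenyl member's to -53.0 kcal/mol; with a difference of 0.4 kcal/mol no lower member is named. For the reaction energy in a conductor-like polarizable continuum model of acetonitrile the calculation returns -53.0 kcal/mol for the dimethylcarbamoyl member and -54.6 kcal/mol for the phenyl member, so that the phenyl member lies 1.6 kcal/mol lower. The difference, the phenyl member's reaction energy less the dimethylcarbamoyl member's, is what a formal exchange would cost or give: the phenyl member's reaction forwards together with the dimethylcarbamoyl member's backwards. On going from the gas phase to the conductor-like model of acetonitrile the reaction energy of the dimethylcarbamoyl member shifts by +0.4 kcal/mol, the one of the phenyl member by -1.6 kcal/mol; with its sign, the difference is +0.4 kcal/mol before and -1.6 kcal/mol after the change, 2.0 kcal/mol apart. From 315 reactions of this class 329 pairs were formed and counted: this change of medium shifts a reaction energy by 1.0 kcal/mol and the difference within a pair by 0.6 kcal/mol, median sizes; in eight pairs out of ten the difference changes by at most 1.6 kcal/mol; of 261 pairs with a lower member in the gas phase, that member is still the lower in the conductor-like model of acetonitrile in 227, the other one in none, and the call is too close in 34; the pairs counted for the class include this pair. In the case of one more pair from this class, take the difference as it stands in the gas phase and use that value in the conductor-like model of acetonitrile: eight pairs out of ten stay within 1.6 kcal/mol; the lower member stays the lower in 227 of 261 pairs that can be ranked; a difference changes by 0.6 kcal/mol in the median, a reaction energy on its own shifts by 1.0 kcal/mol: more, though not twice as much; what is measured is the change of medium, not the error of the continuum model. In this pair the difference changes by 2.0 kcal/mol, outside the rule's 1.6 kcal/mol; and a ranking is possible in the conductor-like model of acetonitrile (the phenyl member lower) but not in the gas phase.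

How often such an estimate holds was counted on some computed cases of the class; for further cases it may hold less often.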